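`N#CC[C:1]#[N+:2][S-:4].C[C:5](C)=[CH:6]C=O`

A cyanomethyl group sits on C1 of one reactant, while the other reactant carries two methyl groups on C5 and a formyl group and one hydrogen on C6, in the step `N#CC[C:1]#[N+:2][S-:4].C[C:5](C)=[CH:6]C=O>>C[C:5]1(C)[C:1](CC#N)=[N:2][S:4][C@H:6]1C=O`. The step drawn here, read from left to right, is a 1,3-dipolar cycloaddition of a nitrile sulfide to an alkene. In the nitrile sulfide `N#CC[C:1]#[N+:2][S-:4]`, C1 is triply bonded to N2, and N2 is singly bonded to S4; as drawn, N2 bears a formal positive charge, S4 a formal negative charge, and the molecule is neutral overall. The cyanomethyl group is a methylene carbon joined to C1 and to a cyano group, and nothing in that group changes in this step. The alkene `C[C:5](C)=[CH:6]C=O` is an aldehyde: its carbon-carbon double bond is C5-C6, C5 bears no hydrogen, and the formyl carbon is attached directly to C6. The unit C1, N2, S4 adds across that double bond by its two ends: C1 bonds to C5, the carbon with the two methyl groups, and S4 bonds to C6, the carbon with the formyl group. Two bonds form, C1-C5 and S4-C6, and no bond breaks. C1-N2 drops to a double bond, and C5-C6 drops to a single bond. The product `C[C:5]1(C)[C:1](CC#N)=[N:2][S:4][C@H:6]1C=O` holds a new five-membered ring of C1, N2, S4, C6 and C5, with no formal charges: C1 keeps the cyanomethyl group, C5 bears two methyl groups and two ring carbons, and C6, a stereocentre as drawn, bears sulfur, the formyl group and one hydrogen. Geometries from B3LYP-D3(BJ)/def2-SVP; on them electronic energies in the gas phase, barriers from the separated molecules. This step's barrier reads 14.0 kcal/mol at B3LYP/def2-SVP and 2.6 kcal/mol at B3LYP-D3(BJ)/def2-SVP, a move by -11.4 kcal/mol. Eight of ten of the 453 steps of its class computed alike show a move between -11.5 kcal/mol and -7.5 kcal/mol, with a median of -9.6 kcal/mol: this step lies inside that span. In eight of ten or more of these steps the class's median, added to the barrier at B3LYP/def2-SVP, gave the barrier at B3LYP-D3(BJ)/def2-SVP to within 2.1 kcal/mol: on a next step of the class computed alike allow for that much. On this step itself 14.0 kcal/mol with the median added gives 4.4 kcal/mol, 1.8 kcal/mol from the 2.6 kcal/mol at B3LYP-D3(BJ)/def2-SVP: within that allowance.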